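Look first at the furans, and at what sits on or next to the atoms that will react. In the methylthio member the furan is `CS[c:6]1o[cH:4][cH:3][cH:2]1`. The methylthio group stands on C6, a ring carbon bonded to the ring oxygen and to C2. The ring oxygen also joins C4, which carries a hydrogen and no other group. Now hold that drawing against the other three furans: `Br[c:6]1[cH:2][cH:3][cH:4]o1` in the bromo member, `CC[c:6]1[cH:2][cH:3][cH:4]o1` in the ethyl member and `CO[c:6]1[cH:2][cH:3][cH:4]o1` in the methoxy member. What differs? Only the group on C6. The rest of each ring is drawn alike.

Which atom touches C6, then? In the methylthio and methoxy members it is a sulfur or an oxygen that also carries a methyl group. In the bromo member it is a single bromine atom. In the ethyl member it is the methylene carbon of the ethyl group. That gives you three kinds of attachment to keep apart.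

The partner stays the same throughout: `N#Cc1cccc([CH:9]=[O:8])c1`. Its aldehyde group offers C9 and O8. C9 carries one hydrogen and a benzene ring, and that ring bears a cyano group meta to the aldehyde group.

What has to happen between the two molecules? Here is the reaction as drawn for the methylthio member: `CS[c:6]1o[cH:4][cH:3][cH:2]1.N#Cc1cccc([CH:9]=[O:8])c1>>CS[C@:6]12O[C@H:4]([CH:3]=[CH:2]1)[C@H:9](c1cccc(C#N)c1)[O:8]2`. Two bonds form, C4-C9 and C6-O8. The carbonyl unit bridges the two ring carbons that flank the furan oxygen. C9-O8 drops to a single bond, C4-C3 drops to a single bond, C2-C6 drops to a single bond, and C3-C2 rises to a double bond. In every member, C4, C3, C2, C6, O8 and C9 form a ring of six atoms at the transition state. So the varied group sits directly on a reacting atom: on the carbon that takes up O8, and on neither C4 nor C9. In the product, `CS[C@@:6]12[CH:2]=[CH:3][C@@H:4](O1)[C@H:9](c1cccc(C#N)c1)[O:8]2`, C6 bears the ring oxygen, O8 and the methylthio group.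

What would you guess from these drawings? Here is what a forecaster expected from the structures alone. The forecaster reasoned that the aldehyde with its cyano-substituted ring would be the electron-poor partner and that the furan would supply the electrons. It reasoned that the barrier should fall as the furan became richer in electrons. The forecaster thought that a group able to give a lone pair to C6 would lower the barrier the most. The forecaster judged that the methoxy oxygen would be the best donor and would give the lowest barrier. The methylthio sulfur should do the same job with poorer overlap, and that would put this member second. The ethyl group should be only a weak donor with no lone pair to offer, and that would leave it third. The bromine was expected to pull electron density from the whole ring, and its lone pairs should compensate poorly. The forecaster concluded that the bromo member would have the highest barrier.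

Before any energy, a word on the convention: unless something else is named, barriers are counted from the separated molecules and given in electronic energy, in the gas phase, at ωB97M-V/def2-TZVP//B3LYP-D3(BJ)/def2-SVP. How high are the barriers, then? The blind forecast that the barriers would rise in the order the methoxy member, the methylthio member, the ethyl member and the bromo member holds as far as the calculation tells them apart: in rising order of the barrier in electronic energy above the separated molecules at ωB97M-V/def2-TZVP//B3LYP-D3(BJ)/def2-SVP in the gas phase: the methoxy member, 13.2 kcal/mol; the methylthio member, 19.3 kcal/mol, and the ethyl member, 19.9 kcal/mol, about the same; the bromo member, 23.3 kcal/mol. Across the series the calculation gives a range of 10.1 kcal/mol between the lowest and the highest value of the barrier in electronic energy above the separated molecules at ωB97M-V/def2-TZVP//B3LYP-D3(BJ)/def2-SVP in the gas phase in the series. Beside it stands a range of 11.0 kcal/mol between the lowest and the highest value of the barrier in electronic energy above the separated molecules at B3LYP-D3(BJ)/def2-SVP in the gas phase in the series.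

Which other quantity changes from member to member along with these barriers? Try the energy of the whole reaction. Computed for the four members, in rising order of the reaction energy in electronic energy between the separate, relaxed molecules of the two sides at ωB97M-V/def2-TZVP//B3LYP-D3(BJ)/def2-SVP in the gas phase: the methoxy member, -4.9 kcal/mol; the ethyl member, 0.1 kcal/mol; the bromo member, 1.6 kcal/mol, and the methylthio member, 1.9 kcal/mol, about the same. Does the reaction energy go along with the barrier here?

Among the four members, in every pair that differs in both, the lower barrier in electronic energy above the separated molecules at ωB97M-V/def2-TZVP//B3LYP-D3(BJ)/def2-SVP in the gas phase goes with the lower reaction energy between the separate, relaxed molecules of the two sides; in one further pair the barrier differs though the reaction energy does not.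

Now turn to the transition states themselves. The bond orders are of Wiberg's kind, in the IAO basis and the charges are IAO charges, at B3LYP-D3(BJ)/def2-SVP. Where do they stand on the path? The transition state is central in all four members.

How far has each new bond come at that point? C4-C9 has covered 73% of the way to its product bond order at the transition state of the methylthio member, and C4-C9 has covered 64% of the way to its product bond order at the transition state of the bromo member. C4-C9 has covered 64% of the way to its product bond order at the transition state of the ethyl member, and C4-C9 has covered 69% of the way to its product bond order at the transition state of the methoxy member. For the bond to O8, in rising order of the share of its change in bond order that C6-O8 has made at the transition state: the methoxy member, 33%; the methylthio member, 39%, and the bromo member, 41%, and the ethyl member, 43%, about the same. Now put the two new bonds side by side in each member. At the transition state of the methylthio member, C4-C9 is further along than C6-O8, and C4-C9 is further along than C6-O8 at the transition state of the bromo member. C4-C9 is further along than C6-O8 at the transition state of the ethyl member, and at the transition state of the methoxy member, C4-C9 is further along than C6-O8.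

What about the charges? Start with the carbon that carries the varied group. In rising order of the charge on C6 at the transition state: the methylthio member, 0.18 e; the bromo member, 0.23 e; the ethyl member, 0.34 e; the methoxy member, 0.49 e. Does the charge on C6 go along with the barrier?

Among the four members, in four of the five pairs that differ in both, the lower barrier in electronic energy above the separated molecules at ωB97M-V/def2-TZVP//B3LYP-D3(BJ)/def2-SVP in the gas phase goes with the more positive charge on C6 at the transition state, in the other one with the less positive.

Next comes O8, the atom that joins C6 in the new bond. The calculation gives a charge of -0.54 e on O8 at the transition state of the methylthio member and a charge of -0.48 e on O8 at the transition state of the bromo member. Alongside these stand a charge of -0.49 e on O8 at the transition state of the ethyl member and a charge of -0.56 e on O8 at the transition state of the methoxy member. Does the charge on O8 go along with the barrier?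

Among the four members, in every pair that differs in both, the lower barrier in electronic energy above the separated molecules at ωB97M-V/def2-TZVP//B3LYP-D3(BJ)/def2-SVP in the gas phase goes with the more negative charge on O8 at the transition state; in two further pairs the barrier differs though that charge does not.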